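`F[C:3]1=[CH:1][CH2:6][N:5]=[N:7][C@H:9]1c1ccccc1>>F/[C:3]([CH:1]=[CH2:6])=[CH:9]\c1ccccc1.[N:5]#[N:7]`

`N#CC[C:3]1=[CH:1][CH2:6][N:5]=[N:7][C@H:9]1c1ccccc1>>N#CC/[C:3]([CH:1]=[CH2:6])=[CH:9]\c1ccccc1.[N:5]#[N:7]`

Read from left to right, both reactions drawn here are of one class: each is a retro-Diels-Alder loss of dinitrogen from a 3,6-dihydropyridazine to a diene.

The fluoro member and the cyanomethyl member differ in one group, the one on C3: a fluorine atom in the fluoro member, and in the cyanomethyl member a methylene carbon that carries a cyano group. Each reactant is a six-membered ring with two adjacent nitrogen atoms joined by a double bond, one carbon-carbon double bond, one ring methylene group and one stereocentre bearing a phenyl group and a hydrogen. Going round the ring, C3 is doubly bonded to C1, C1 is joined to the methylene carbon C6, C6 to N5, N5 doubly to N7, N7 to the stereocentre C9, and C9 to C3. In both reactions C6-N5 and C9-N7 break, and no bond forms between atoms that are apart in the reactant. The carbon and nitrogen bonds of the ring change their drawn order in the same step: C1-C3 drops to a single bond, C3-C9 rises to a double bond, C6-C1 rises to a double bond, and N7-N5 becomes the triple bond of dinitrogen. The changed group stands on C3, an atom that belongs to neither breaking bond. C3 is bonded directly to C9, one end of C9-N7, and lies two bonds from C6, one end of C6-N5. The products are dinitrogen, from N5 and N7, and an open-chain diene whose carbon backbone runs C6, C1, C3, C9, with the changed group on C3 and the phenyl group on C9.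

Either member's barrier starts from the reactant at its lowest located minimum; all barriers here are electronic energies in the gas phase; at 1.0 kcal/mol or less a gap counts as too close to call; each structure is the one optimised at B3LYP-D3(BJ)/def2-SVP, whatever the level of its energy.

The barriers at B3LYP-D3(BJ)/def2-SVP are 6.7 kcal/mol for the fluoro member and 8.5 kcal/mol for the cyanomethyl member; between the two lies a gap of 1.8 kcal/mol, the fluoro member being the lower.

At ωB97M-V/def2-TZVP the barrier is 10.7 kcal/mol for the fluoro member and 11.6 kcal/mol for the cyanomethyl member; with 0.9 kcal/mol between the two, the barriers are too close to call.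

Going from B3LYP-D3(BJ)/def2-SVP to ωB97M-V/def2-TZVP, the barrier of the fluoro member moves by +4.0 kcal/mol, that of the cyanomethyl member by +3.1 kcal/mol; taken as the cyanomethyl member's barrier less the fluoro member's, the gap is +1.8 kcal/mol at B3LYP-D3(BJ)/def2-SVP and +0.9 kcal/mol at ωB97M-V/def2-TZVP, a move of 0.9 kcal/mol.

Taking the counted pairs of the class together, 315 pairs of 253 reactions, by size, the median move is 3.4 kcal/mol for a barrier and 0.4 kcal/mol for a gap, and eight gaps of ten move by 0.8 kcal/mol or less; where the gap is called at B3LYP-D3(BJ)/def2-SVP, in 144 pairs, the order holds at ωB97M-V/def2-TZVP in 120, turns in none and is too close to call in 24; this pair is among those counted.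

Where a further pair of the class comes in, the gap at ωB97M-V/def2-TZVP is usually found within 0.8 kcal/mol of the gap at B3LYP-D3(BJ)/def2-SVP; a single barrier is another matter: its median move, 3.4 kcal/mol, is at least twice the gap's, 0.4 kcal/mol; these numbers leave aside how near either level comes to the truth.

This pair's own move of the gap, 0.9 kcal/mol, lies beyond the 0.8 kcal/mol that covers eight cases of ten; the pair's order, called at B3LYP-D3(BJ)/def2-SVP, comes too close to call at ωB97M-V/def2-TZVP.

How often such an estimate holds was counted on some computed cases of the class; for further cases it may hold less often.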